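`C[N+:6](C)([O-:1])[CH2:7]/[CH:2]=[CH:3]/C1CC1>>C[N:6](C)[O:1][C@@H:3](C1CC1)[CH:2]=[CH2:7]`

`C[N+:6](C)([O-:1])[CH2:7]/[CH:2]=[CH:3]/c1ccc(Br)cc1>>C[N:6](C)[O:1][C@H:3](c1ccc(Br)cc1)[CH:2]=[CH2:7]`

One class holds both reactions shown: taken from left to right as drawn, either one is a [2,3]-Meisenheimer rearrangement of an allylic amine oxide.

The reacting core is the same in both reactions. On the left-hand side, N6 carries two methyl groups, the oxygen O1 and the methylene carbon C7, and C7 is joined to C2, the first carbon of the double bond between C2 and C3. N6 bears a formal positive charge and O1 a formal negative charge. Each right-hand side is a neutral molecule with an oxygen bridge between N6 and C3 and a terminal alkene made of C2 and C7. Reading across the arrow, C3-O1 is a new bond and C7-N6 is lost. C2-C7 rises to a double bond, and C3-C2 drops to a single bond. The one group that changes is the one on C3: a three-membered carbon ring in the cyclopropyl member, a brominated benzene ring in the 4-bromophenyl member. On both sides of each reaction, that group is bonded directly to C3, an atom whose bonds change. C3 is an alkene carbon on the left-hand side and a saturated carbon holding O1 and C2 on the right-hand side. In the 4-bromophenyl member, the bromine stands further off, on the ring position para to the bond to C3.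

Neither the kind of energy nor the level changes: each number is an electronic reaction energy at B3LYP-D3(BJ)/def2-SVP; reactants and products keep their gas-phase structures, and the solvent model is applied to these in a single-point calculation; which member has the lower, that is the more negative, reaction energy is said only for differences above 1.0 kcal/mol; right-hand side less left-hand side, taken between the reactant and the product, each at its lowest located minimum: that is either member's reaction energy.

The cyclopropyl member's reaction energy in the gas phase amounts to -14.2 kcal/mol, the 4-bromophenyl member's to -11.4 kcal/mol: the cyclopropyl member is lower in reaction energy by 2.8 kcal/mol.

For the reaction energy in a conductor-like polarizable continuum model of toluene the calculation returns -10.7 kcal/mol for the cyclopropyl member and -6.9 kcal/mol for the 4-bromophenyl member, so that the cyclopropyl member lies 3.8 kcal/mol lower.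

The difference, the 4-bromophenyl member's reaction energy less the cyclopropyl member's, is what a formal exchange would cost or give: the 4-bromophenyl member's reaction forwards together with the cyclopropyl member's backwards.

The cyclopropyl member's reaction energy shifts by +3.5 kcal/mol between the gas phase and the conductor-like model of toluene; the 4-bromophenyl member's shifts by +4.5 kcal/mol; the difference was +2.8 kcal/mol and becomes +3.8 kcal/mol: a change of 1.0 kcal/mol.

The count for this class covers 128 pairs built from 81 reactions: 0.4 kcal/mol is the median size of a difference's change, 3.6 kcal/mol that of a reaction energy's shift; in eight pairs out of ten the change is 0.7 kcal/mol or less; for the 81 pairs that can be ranked in the gas phase, the ranking in the conductor-like model of toluene is the same in 77, reversed in none and too close to call in 4; this pair was itself counted for the class.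

For a pair of the class that was not counted, estimate the difference in the conductor-like model of toluene by the one in the gas phase; eight times out of ten the two lie within 0.7 kcal/mol; in 77 of the 81 ranked pairs the lower member stays the same; one reaction energy alone shifts by 3.6 kcal/mol in the median, at least double the 0.4 kcal/mol of a difference; what is measured is the change of medium, not the error of the continuum model.

For this pair the rule is off by 1.0 kcal/mol, a miss outside the 0.7 kcal/mol that covers eight pairs in ten; in the gas phase as in the conductor-like model of toluene, the lower reaction energy belongs to the cyclopropyl member.

How often such an estimate holds was counted on some computed cases of the class; for further cases it may hold less often.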